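Start with what sits on or next to the reacting atoms in `COc1ccccc1[N+:7]([CH-:8][CH:3]=[CH2:2])=[CH2:9]>>COc1ccccc1[N:7]1[CH:8]=[CH:3][CH2:2][CH2:9]1`. N7 carries an ortho-methoxyphenyl group, with the methoxy group on the ring carbon next to the one bonded to N7. As drawn, from left to right, this step is a 1,5-electrocyclisation of a C-vinyl azomethine ylide.

Left side: one open-chain molecule, `[CH2:2]=[CH:3][CH-:8][N+:7](=[CH2:9])c1ccccc1OC`. Its formal charges are a plus on N7 and a minus on C8. N7-C9 is drawn as a double bond, and C9 is a methylene end. C8 bears one hydrogen and links N7 to the vinyl group, whose terminal carbon C2 is a second methylene end. The two atoms that meet, C9 and C2, each hold two hydrogens and no other substituent.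

Right side: one neutral molecule, `COc1ccccc1[N:7]1[CH:8]=[CH:3][CH2:2][CH2:9]1`, with a five-membered ring that contains the nitrogen. The new bond is C9-C2, which joins the two methylene ends and closes that ring. No bond breaks as drawn. N7-C9 drops to a single bond. C3-C2 drops to a single bond as well. C8-C3 rises to a double bond, the one carbon-carbon double bond of the new ring. The plus on N7 and the minus on C8 are both gone from the drawing.

A reaction energy here is the product side's energy less the reactant side's, taken between the reactant and the product, each at its lowest located minimum; the class is one in which one molecule becomes another; everything here is at B3LYP-D3(BJ)/def2-SVP in the gas phase, the geometries and harmonic frequencies too; 298.15 K, every species an ideal gas at 1 atm. A correction of +3.6 kcal/mol leads from this step's reaction energy of -41.8 kcal/mol in electronic energy to -38.2 kcal/mol in free energy. +2.0 kcal/mol is the entropy term by itself: with the count of molecules unchanged, translation carries over and rotation nearly so; zero-point energy and thermal enthalpy make up the other +1.6 kcal/mol of the correction. Leaving the class aside and counting all 14,077 computed steps in which one molecule becomes another, none larger than 26 non-hydrogen atoms, the median of the corrections is 0.0 kcal/mol and four in five fall between -1.7 kcal/mol and +2.8 kcal/mol; for a step whose class is not counted, that gives: the electronic reaction energy as it stands, margin 2.8 kcal/mol. For the 124 steps counted in this class alone the correction has a median of +2.7 kcal/mol and spans +2.1 kcal/mol to +3.2 kcal/mol in four cases of five; the step told here stands over that range. To estimate the reaction energy in free energy of a further step of this class, add 2.7 kcal/mol to its electronic reaction energy and allow 0.6 kcal/mol (how far that range reaches from its median); what the margin covers is the correction's spread, not the error of a reaction energy. Here the rule by the count of molecules leaves -41.8 kcal/mol as it stands, and the calculation gives -38.2 kcal/mol: a gap of 3.6 kcal/mol, outside that rule's margin of 2.8 kcal/mol. The class's rule, worked likewise: -41.8 kcal/mol plus 2.7 kcal/mol gives -39.1 kcal/mol, 0.9 kcal/mol from the computed -38.2 kcal/mol, outside the class's margin of 0.6 kcal/mol; here the class's rule comes nearer.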